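The question is how high the barrier of this step stands and what its transition state looks like, reasoning forward from the structures.

The forecaster could see the structures, the bonds that change, the level, the medium and the question; it could see no number of the calculation. The step as drawn is `C[S:6][O:1][C@@H:8](C1CCCC1)[C:2]#[CH:9]>>C[S@@:6]([CH:9]=[C:2]=[CH:8]C1CCCC1)=[O:1]`. As drawn, from left to right, this step is a [2,3]-sigmatropic rearrangement of a propargylic sulfenate to an allenyl sulfoxide.

Reading the left side, S6 carries a methyl group and is bonded to O1. O1 is bonded to C8, the carbon that bears the cyclopentyl ring and a hydrogen. C8 is bonded to C2, and C2 is joined by a triple bond to the terminal carbon C9. On the right side, S6 still carries its methyl group, is now bonded to C9 and is double-bonded to O1, while C9, C2 and C8 make up the allene. So C9-S6 forms and C8-O1 breaks. C2-C8 rises to a double bond, and O1-S6 rises to a double bond. C9-C2 is a triple bond on the left and a double bond on the right. S6, O1, C8, C2 and C9 are the reacting atoms, and they form a ring of five atoms at the transition state.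

The forecaster reasoned that the lone pair on S6 should be a soft, available nucleophile toward C9. It reasoned that the oxygen-sulfur linkage should be weak and that the step should therefore be easy. The forecaster expected the strong sulfur-oxygen double bond of the product to make the step strongly downhill. It inferred from this that the transition state would be early, with the bond at C8 still close to its reactant length and the new bond at C9 still long. The forecaster concluded that the barrier would be low, and it guessed a figure for that barrier and a length for each of the two changing bonds.

Now to the calculation, and to the energy. For what follows, unless the sentence names something else, read every energy as electronic energy at ωB97M-V/def2-TZVP on geometries from B3LYP-D3(BJ)/def2-SVP in the gas phase and every barrier as measured from the minimum at the reactant end of the path. The climb comes out as a 23.0 kcal/mol barrier at ωB97M-V/def2-TZVP//B3LYP-D3(BJ)/def2-SVP in the gas phase, in electronic energy, above the minimum at the reactant end of the path. The blind forecast of 14.0 kcal/mol for the barrier in electronic energy above the minimum at the reactant end of the path at ωB97M-V/def2-TZVP//B3LYP-D3(BJ)/def2-SVP in the gas phase came out 9.0 kcal/mol too low.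

The geometry comes next. For the bond that breaks, the optimised structures have C8-O1 at 1.44 Å at the reactant end of the path and C8-O1 at 1.91 Å at the transition state. The forecast of 1.95 Å for C8-O1 came out 0.04 Å too long, which counts as a hit. Even so, the bond is more stretched than in the forecaster's qualitative guess that it would still be close to its reactant length. For the bond that forms, they have C9-S6 at 1.85 Å at the product end of the path and C9-S6 at 2.37 Å at the transition state. The forecast of 2.45 Å for C9-S6 came out 0.08 Å too long, which counts as a hit.

The electronic structure of the ring is the remaining part of the answer. Here the bond orders are of Wiberg's kind, in the IAO basis and the charges are IAO charges, at B3LYP-D3(BJ)/def2-SVP. The bond that breaks and the bond that forms carry a bond order of 0.46 for C8-O1 at the transition state and a bond order of 0.36 for C9-S6. The other three bonds of the ring carry a bond order of 1.36 for C2-C8, a bond order of 1.12 for O1-S6 and a bond order of 2.42 for C9-C2. The sulfur atom carries 0.32 e on S6 at the reactant end of the path and 0.66 e on S6 at the transition state. The oxygen atom carries -0.50 e on O1 at the reactant end of the path and -0.67 e on O1 at the transition state.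

Then comes the question of how far the step has gone. C8-O1 stands at 52% of its change in bond order, and C9-S6 stands at 44% of its change in bond order. On average the two forming and breaking bonds stand at 48% of their change in bond order, and the structure has a synchronicity of 0.92 at the transition state. The blind forecast that the transition state would be early does not hold: this is a central transition state.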